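`C/[N+:9]([O-:3])=[N:7]/C(F)(F)F.CO[C:8]#[CH:5]`

Two bonds have to be made here, N7-C8 and O3-C5, and nothing breaks outright. The drawn N7-N9 double bond drops to a single bond, and the C8-C5 triple bond becomes a double bond. Look at the partners. In `C/[N+:9]([O-:3])=[N:7]/C(F)(F)F`, N9 carries the methyl group and O3, with a formal plus charge on N9 and a formal minus charge on O3, while N7 carries the trifluoromethyl group. In `[CH:5]#[C:8]OC`, C8 carries the methoxy group and C5 carries the hydrogen. Join N7 to C8 and O3 to C5, and you have `COC1=CON(C)N1C(F)(F)F`, a ring of five atoms.

So how high is the barrier? Careful: this one saddle point can be quoted as several numbers, all of them correct. Which kind of energy do you mean, and where do you start counting? Let us fix a convention. What follows is electronic energy at ωB97M-V/def2-TZVP on geometries from B3LYP-D3(BJ)/def2-SVP in the gas phase wherever nothing else is named, with each barrier counted from the separated molecules. On that footing, the calculation gives a barrier of 25.9 kcal/mol in electronic energy above the separated molecules at ωB97M-V/def2-TZVP//B3LYP-D3(BJ)/def2-SVP in the gas phase.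

Now walk along the kinds of energy. Bring in the vibrations, and the next entry is a barrier of 26.6 kcal/mol in electronic energy with zero-point energy above the separated molecules at ωB97M-V/def2-TZVP//B3LYP-D3(BJ)/def2-SVP in the gas phase. What about heat content? Here you meet a barrier of 26.0 kcal/mol in enthalpy above the separated molecules at ωB97M-V/def2-TZVP//B3LYP-D3(BJ)/def2-SVP in the gas phase. And free energy? The computed value is a barrier of 39.4 kcal/mol in free energy (harmonic, 1 atm) above the separated molecules at ωB97M-V/def2-TZVP//B3LYP-D3(BJ)/def2-SVP in the gas phase. Does the handling of the low modes change that figure? With the other treatment you read a barrier of 39.8 kcal/mol in free energy (low modes after Grimme, 1 atm) above the separated molecules at ωB97M-V/def2-TZVP//B3LYP-D3(BJ)/def2-SVP in the gas phase.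

One choice remains within free energy. The standard state says at which concentration each species is taken to stand when its free energy is quoted, and for dissolved molecules the convention is the molar one. On that convention, the harmonic treatment yields a barrier of 37.5 kcal/mol in free energy (harmonic, 1 M) above the separated molecules at ωB97M-V/def2-TZVP//B3LYP-D3(BJ)/def2-SVP in the gas phase. The low-mode treatment yields a barrier of 38.0 kcal/mol in free energy (low modes after Grimme, 1 M) above the separated molecules at ωB97M-V/def2-TZVP//B3LYP-D3(BJ)/def2-SVP in the gas phase.

Now, where do you put the zero? The two molecules can also form a complex, and that complex is a starting point of its own. From there, the calculation arrives at a barrier of 30.8 kcal/mol in electronic energy above the complex of the two partners at ωB97M-V/def2-TZVP//B3LYP-D3(BJ)/def2-SVP in the gas phase. How far apart do the two zeros lie? Counted from the complex of the two partners the barrier in electronic energy at B3LYP-D3(BJ)/def2-SVP in the gas phase is 7.2 kcal/mol higher than counted from the separated molecules. The depth of the complex is no sharp number here: in a double-zeta basis close partners borrow each other's basis functions, and that lowers both the complex and the transition state by a few kcal/mol against the separated molecules.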